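`O=[N+]([O-])c1ccc([C:1]2=[CH:7][C@@H:10]3[C:8](C(F)(F)F)=[CH:3][C@H:11]2[C:5](=O)[O:4]3)cc1>>O=[C:5]=[O:4].O=[N+]([O-])c1ccc(-[c:1]2[cH:11][cH:3][c:8](C(F)(F)F)[cH:10][cH:7]2)cc1`

`C[C:8]1=[CH:3][C@@H:11]2[C:5](=O)[O:4][C@H:10]1[CH:7]=[C:1]2c1ccc([N+](=O)[O-])cc1>>C[c:8]1[cH:3][cH:11][c:1](-c2ccc([N+](=O)[O-])cc2)[cH:7][cH:10]1.O=[C:5]=[O:4]`

One class holds both reactions shown: taken from left to right as drawn, either one is a retro-Diels-Alder loss of carbon dioxide from the bicyclic adduct of a 2-pyrone and an alkyne.

In both reactions a nitrophenyl group stands on C1, and an ester bridge of carbonyl carbon C5 and ring oxygen O4 spans C11 and C10 of a six-membered carbon ring. The left-hand side of the trifluoromethyl member, like that of the methyl member, holds one bicyclic molecule, whose six-membered ring carries the double bonds C1-C7 and C3-C8. The right-hand side holds two molecules: carbon dioxide, built from the bridge, and a biphenyl in which C1, C7, C10, C8, C3 and C11 make up a benzene ring. The bonds C11-C5 and C10-O4 are gone on the right-hand side, and no bond joins two atoms that stand unconnected on the left-hand side. O4-C5 rises to a double bond. C11-C3, C11-C1, C8-C10 and C10-C7, single on the left-hand side, gain double-bond character as bonds of the benzene ring; C3-C8 and C1-C7 are bonds of that ring too. The one group that is changed is the group on C8: trifluoromethyl in the trifluoromethyl member, methyl in the methyl member. C8 is an atom of neither broken bond. On the left-hand side C8 is bonded to C10, which places the group next to an atom of C10-O4, and C3 lies between C8 and C11, the ring atom of C11-C5. On the right-hand side C8 stands opposite C1 in the benzene ring.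

A difference of 1.0 kcal/mol or less is too close to call; above that, the lower reaction energy is the more negative or less positive one; what is compared throughout is the electronic reaction energy in the gas phase; structures are not part of the comparison: reactants and products are those optimised at B3LYP-D3(BJ)/def2-SVP for both levels; either member's reaction energy is a difference between the separate, relaxed molecules of the two sides: right-hand side less left-hand side.

At B3LYP/def2-SVP the trifluoromethyl member shows a reaction energy of -53.0 kcal/mol, the methyl member one of -51.4 kcal/mol: the trifluoromethyl member is lower in reaction energy by 1.6 kcal/mol.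

At B3LYP-D3(BJ)/def2-SVP the reaction energy of the trifluoromethyl member is -47.2 kcal/mol and that of the methyl member -45.6 kcal/mol; the difference comes to 1.6 kcal/mol, and the lower value belongs to the trifluoromethyl member.

Subtracting the trifluoromethyl member's reaction energy from the methyl member's gives the energy of a formal exchange: the methyl member's reaction forwards, the trifluoromethyl member's backwards.

Putting B3LYP-D3(BJ)/def2-SVP in place of B3LYP/def2-SVP shifts the trifluoromethyl member's reaction energy by +5.8 kcal/mol and the methyl member's by +5.8 kcal/mol: the difference stays at +1.6 kcal/mol, the same to the tenth.

For 326 pairs from 245 reactions of the class, a pair's difference changes by a median of 0.2 kcal/mol, against 5.8 kcal/mol for a reaction energy alone, both as sizes; in eight pairs out of ten the change is 0.4 kcal/mol or less; a lower member can be named at B3LYP/def2-SVP in 248 pairs: at B3LYP-D3(BJ)/def2-SVP the same member is lower in 236, the other in none, and the call is too close in 12; this pair was itself counted.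

If the pair is a new one of this class, the difference at B3LYP/def2-SVP is kept as the estimate at B3LYP-D3(BJ)/def2-SVP, with 0.4 kcal/mol either way covering eight cases out of ten; the lower member stays the lower in 236 of 248 pairs that can be ranked; the 0.2 kcal/mol of a difference compares with 5.8 kcal/mol for a reaction energy on its own: at least double; what is measured is the change of level, not the error of either level.

In this pair the difference is the same to the tenth at both settings, within the rule's 0.4 kcal/mol; at B3LYP/def2-SVP as at B3LYP-D3(BJ)/def2-SVP, the lower reaction energy belongs to the trifluoromethyl member.

How often such an estimate holds was counted on some computed cases of the class; for further cases it may hold less often.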